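Two bonds define the step `C1(=O)[C@@H]2CCC[N:3]2[C@@H](C)N1c1ccc([N+](=O)[O-])cc1.C(=C)[CH2:1][Br:9]>>C=C[CH2:1][N@+:3]12CCC[C@H]1C(=O)N(c1ccc([N+](=O)[O-])cc1)[C@@H]2C.[Br-:9]`: N3-C1 forms and C1-Br9 breaks. What happens here is a halide displacement at carbon by a tertiary amine. The substrate is built from two fused five-membered rings. The ring fusion runs through N3, which bears three carbons and no hydrogen: a ring methine carrying a methyl group, a ring methylene, and the ring-fusion methine next to the carbonyl group. The other ring nitrogen carries the nitrophenyl group and is bonded to the methyl-bearing carbon. C1 is a methylene carbon that holds Br9 and a vinyl group. In the product, N3 bears four carbons and a formal positive charge, and Br9 stands alone as bromide.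

What are the two distances at the saddle point? What bond orders do the two bonds carry there? Which partner gives electrons? How high does the barrier lie?

For the bond that breaks, the computed structures give a C1-Br9 distance of 1.96 Å at the path's start and C1-Br9 measuring 2.60 Å at the saddle point. For the new bond they give an N3-C1 separation of 1.93 Å in the transition state and N3-C1 measuring 1.52 Å at the product end of the path. For the bonding picture, charges and Wiberg bond orders were computed with GFN2-xTB. The two bonds meet at C1, with a bond order of 0.37 for N3-C1 at the saddle and a bond order of 0.43 for C1-Br9. On the electrons, the substrate has given up charge at the transition state, and the allyl bromide has taken up charge at the transition state.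

The last question concerns the energy. The neural network potential OrbMol v2 provided the energies and coordinates. For the energy, energies are gas-phase electronic energy, measured from the complex of the two partners, if nothing else is said. The calculation places before this step a 33.4 kcal/mol barrier. The path was traced from one starting conformer. The potential stands in for ωB97M-V in def2-TZVPD.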